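`F[C:3]1=[CH:2][C@H:9]2O[C@@H:7]1[CH:6]=[CH:8]2>>F[C:3]#[CH:2].o1[cH:9][cH:8][cH:6][cH:7]1`

`COC(=O)c1ccc([C:3]2=[CH:2][C@@H:9]3O[C@H:7]2[CH:6]=[CH:8]3)cc1>>COC(=O)c1ccc([C:3]#[CH:2])cc1.o1[cH:9][cH:8][cH:6][cH:7]1`

The two reactions drawn here belong to one class: read from left to right, each is a retro-Diels-Alder loss of an alkyne from a 7-oxanorbornadiene to a furan.

The two reactants differ in one group, the substituent on C3: the fluoro member carries a fluorine atom there, and the 4-(methoxycarbonyl)phenyl member carries a benzene ring, joined through one ring carbon, with a methoxycarbonyl group at the para position of that ring. Each reactant is bicyclic, a six-membered carbocycle spanned by one bridging oxygen atom. That oxygen links the bridgeheads C9 and C7. Two carbon links run between these bridgeheads: C2 and C3, joined by a double bond, on one side, and C8 and C6, also joined by a double bond, on the other. C2 bears a hydrogen atom and is bonded to C9, and C3 is bonded to C7. Both reactions break the same two bonds, C9-C2 and C7-C3, and no bond forms between atoms that were unconnected as drawn. Within the departing two-carbon unit, C3-C2 is drawn as a triple bond in the alkyne. In the other fragment, C9-C8 rises to a double bond, as does C6-C7, and C8-C6 drops to a single bond. The changed group thus stands directly on C3, an atom of a breaking bond, and stays bound to it in the alkyne. The products are furan in both reactions, with fluoroethyne from the fluoro member and the para-substituted phenyl alkyne bearing the methoxycarbonyl group from the 4-(methoxycarbonyl)phenyl member.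

Electronic energy and the gas phase apply to every barrier here; a gap is called only where it is larger than 1.0 kcal/mol; the zero of both barriers is the reactant at its lowest located minimum; the energies at both levels rest on the geometries optimised at B3LYP-D3(BJ)/def2-SVP.

At M06-2X/def2-TZVP one finds a barrier of 45.9 kcal/mol for the fluoro member and of 37.7 kcal/mol for the 4-(methoxycarbonyl)phenyl member, a gap of 8.2 kcal/mol with the 4-(methoxycarbonyl)phenyl member as the lower.

At ωB97M-V/def2-TZVP the barrier is 50.0 kcal/mol for the fluoro member and 41.9 kcal/mol for the 4-(methoxycarbonyl)phenyl member: the two lie 8.1 kcal/mol apart, and the 4-(methoxycarbonyl)phenyl member has the lower barrier.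

Between M06-2X/def2-TZVP and ωB97M-V/def2-TZVP the two barriers move by +4.1 kcal/mol (the fluoro member) and +4.2 kcal/mol (the 4-(methoxycarbonyl)phenyl member); the gap, the 4-(methoxycarbonyl)phenyl member's barrier less the fluoro member's, goes from -8.2 kcal/mol to -8.1 kcal/mol: a move of 0.1 kcal/mol.

Taking the counted pairs of the class together, 202 pairs of 157 reactions, by size, the median move is 3.9 kcal/mol for a barrier and 0.2 kcal/mol for a gap, and eight gaps of ten move by 0.4 kcal/mol or less; counted over the 83 pairs whose gap is called at M06-2X/def2-TZVP: the same order at ωB97M-V/def2-TZVP in 77, the other order in none, too close to call in 6; this pair is among those counted.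

Should a further pair of this class come up, take the gap at M06-2X/def2-TZVP as the estimate of the gap at ωB97M-V/def2-TZVP, usually to within 0.4 kcal/mol; against a gap's 0.2 kcal/mol, a barrier's own median move is 3.9 kcal/mol: twice as much or more; what is counted is what the change of level does to a pair's gap, not the error of either level.

For this pair the gap's move is 0.1 kcal/mol: within the 0.4 kcal/mol that covers eight cases of ten; the pair's order holds: the 4-(methoxycarbonyl)phenyl member has the lower barrier at M06-2X/def2-TZVP and at ωB97M-V/def2-TZVP.

How often such an estimate holds was counted on some computed cases of the class; for further cases it may hold less often.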